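`CC(C)C[C:5]1=[C:3](Cl)[CH2:7][O:8][C:9](=O)[CH2:1]1`

An isobutyl group sits on C5 and a chlorine atom on C3, the two carbons of the ring double bond. Next to C3 stands the methylene carbon C7, which carries the ring oxygen O8. Next to C5 stands the methylene carbon C1, which is attached to the carbonyl carbon C9. The reaction as drawn is `CC(C)C[C:5]1=[C:3](Cl)[CH2:7][O:8][C:9](=O)[CH2:1]1>>CC(C)C[C:5]([C:3](Cl)=[CH2:7])=[CH2:1].O=[C:9]=[O:8]`. The starting material is a cyclic ester with a six-membered ring made up of C1, C5, C3, C7, O8 and C9, and its carbonyl oxygen sits on C9 outside the ring. Two bonds break: C1-C9 and C7-O8. C9 and O8 leave as carbon dioxide, and O8-C9 rises to a double bond. In the carbon skeleton left behind, C1-C5 rises to a double bond, C3-C7 rises to a double bond, and C5-C3 drops to a single bond. The ring is gone, and the new molecule is an open-chain diene with C1 and C7 as its two methylene ends.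

The numbers of 45 reactions of our own computing, each, as drawn, a retro-hetero-Diels-Alder loss of carbon dioxide from a 3,6-dihydro-2-pyranone to a diene, stand together on a card (a summary in numbers, counted over reactions of one class) of this reaction's class; without exception they start from a 3,6-dihydro-2-pyranone with groups at positions 4 and 5, neither of them an aryl or hetaryl group; in all they have 9 to 12 non-hydrogen atoms. The setting: electronic energy, ωB97M-V/def2-TZVP//B3LYP-D3(BJ)/def2-SVP, the gas phase; a barrier is measured from the minimum at the reactant end of the path. With 45.3 kcal/mol as their median, eight of ten of the card's barriers fall between 36.4 kcal/mol and 50.5 kcal/mol. As an estimate for a member left out, the median of the others has a mean absolute error of 3.3 kcal/mol; for 58% of the members it lies within two kcal/mol. Left out in its turn, this reaction is given 45.3 kcal/mol. The calculation on this reaction itself puts the barrier at 45.8 kcal/mol. This barrier lies inside the span in which eight of ten of the card's barriers lie. 0.5 kcal/mol too low: so the estimate came out, a miss smaller than the card's mean error of 3.3 kcal/mol. At the saddle point, in eight of ten of the card's reactions C1-C9 measures between 1.69 Å and 1.80 Å; the card's estimate is 1.75 Å, the calculated length 1.76 Å; in eight of ten of the card's reactions C7-O8 measures between 2.14 Å and 2.22 Å; the card's estimate is 2.19 Å, the calculated length 2.18 Å.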